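I start with what is drawn. The reactant is `Oc1ccc(/[CH:8]=[CH:2]\[O:6][CH2:5][CH:4]=[CH2:3])cc1`. C8 carries the ring with the hydroxyl group opposite. C8 is double-bonded to C2, and C2 is bonded to O6. O6 holds the methylene C5. C5 is joined to C4, and C4 is double-bonded to the terminal C3. Nothing else sits on C2, C5, C4 or C3 but hydrogen.

Now the change. C8-C3 forms. O6-C5 breaks. C2-O6 rises to a double bond. C5-C4 rises to a double bond. C8-C2 drops to a single bond. C4-C3 drops to a single bond. The product is the aldehyde `C=CC[C@@H](C=O)c1ccc(O)cc1`. The reacting atoms form a ring of six atoms at the transition state, a chair.

What would one expect for the height? The forecaster reasoned that C8 would take on some radical or ionic character while its new bond was only partly made. It reasoned that the aryl ring with its hydroxyl group should stabilise that character by conjugation. It thought the oxygen end had no extra helper for the cleavage. The forecaster expected a barrier somewhat under that of the unsubstituted parent ether.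

And the reaction energy? The forecaster reasoned that trading a carbon-carbon double bond for a carbonyl group should release much energy. It expected the lost conjugation of the enol ether with the aryl ring to take a part of that back.

I fix my convention: the level is ωB97M-V/def2-TZVP//B3LYP-D3(BJ)/def2-SVP in the gas phase and the energies are given in electronic energy, unless something else is named; a barrier is counted from the reactant at its lowest located minimum. For the climb out of the reactant the calculation finds a barrier of 31.2 kcal/mol in electronic energy above the reactant at its lowest located minimum at ωB97M-V/def2-TZVP//B3LYP-D3(BJ)/def2-SVP in the gas phase. The blind forecast of 27.0 kcal/mol for the barrier in electronic energy above the reactant at its lowest located minimum at ωB97M-V/def2-TZVP//B3LYP-D3(BJ)/def2-SVP in the gas phase was 4.2 kcal/mol too low. Concerning the two sides of the equation, the blind forecast of -17.0 kcal/mol for the reaction energy in electronic energy between the separate, relaxed molecules of the two sides at ωB97M-V/def2-TZVP//B3LYP-D3(BJ)/def2-SVP in the gas phase was 0.5 kcal/mol too low, which counts as a hit.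

I change the starting point. Counting along the path, I get a barrier of 31.2 kcal/mol in electronic energy above the minimum at the reactant end of the path at ωB97M-V/def2-TZVP//B3LYP-D3(BJ)/def2-SVP in the gas phase.

I change the level and keep the geometries: on the geometries optimised at B3LYP-D3(BJ)/def2-SVP, the saddle point's and those of the minima on both sides, the barrier in electronic energy above the reactant at its lowest located minimum in the gas phase comes to 24.7 kcal/mol at B3LYP-D3(BJ)/def2-SVP, 23.7 kcal/mol at B3LYP-D3(BJ)/def2-TZVP, 31.6 kcal/mol at M06-2X/6-31G(d), 31.2 kcal/mol at ωB97X-D/def2-TZVP and 31.2 kcal/mol at ωB97M-V/def2-TZVP. Against the geometry's own level, going from B3LYP-D3(BJ)/def2-SVP to B3LYP-D3(BJ)/def2-TZVP//B3LYP-D3(BJ)/def2-SVP, in electronic energy in the gas phase, moves the barrier, counted from the reactant at its lowest located minimum, by 0.9 kcal/mol, which counts as about the same. Next, going from B3LYP-D3(BJ)/def2-SVP to M06-2X/6-31G(d)//B3LYP-D3(BJ)/def2-SVP, in electronic energy in the gas phase, raises the barrier, counted from the reactant at its lowest located minimum, by 6.9 kcal/mol. Then, going from B3LYP-D3(BJ)/def2-SVP to ωB97X-D/def2-TZVP//B3LYP-D3(BJ)/def2-SVP, in electronic energy in the gas phase, raises the barrier, counted from the reactant at its lowest located minimum, by 6.6 kcal/mol.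

The media remain. For one model of acetonitrile, going from the gas phase to a conductor-like polarizable continuum model of acetonitrile at B3LYP-D3(BJ)/def2-SVP, in electronic energy, moves the barrier, counted from the reactant at its lowest located minimum, by 0.3 kcal/mol, which counts as about the same. For the other, going from the gas phase to the SMD (solvation model based on density) continuum model of acetonitrile at B3LYP-D3(BJ)/def2-SVP, in electronic energy, moves the barrier, counted from the reactant at its lowest located minimum, by 0.2 kcal/mol, which counts as about the same. Turning to toluene, going from the gas phase to a conductor-like polarizable continuum model of toluene at B3LYP-D3(BJ)/def2-SVP, in electronic energy, moves the barrier, counted from the reactant at its lowest located minimum, by 0.1 kcal/mol, which counts as about the same. Finally, going from the gas phase to the SMD (solvation model based on density) continuum model of toluene at B3LYP-D3(BJ)/def2-SVP, in electronic energy, moves the barrier, counted from the reactant at its lowest located minimum, by 0.2 kcal/mol, which counts as about the same.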